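`C/[C:7](=[N:2]\N)[C:5](N)=[C:6]=N`

Four atoms, N2, C7, C5 and C6, make up the ring in which the bonds change at the saddle point of `C/[C:7](=[N:2]\N)[C:5](N)=[C:6]=N>>[H]/N=[C:6]1/[N:2](N)[C:7](C)=[C:5]1N`. In this step, as in every member of its class, a carbon-nitrogen bond forms, a carbon-carbon single bond becomes a double bond, a carbon-carbon double bond becomes a single bond and a carbon-nitrogen double bond becomes a single bond; the members are steps that start from one molecule, all from a public data set and recomputed here. In the steps of one class the same bonds change and the same ones share an atom; the members have at most 9 non-hydrogen atoms.

What is the reactant? It is one open-chain molecule whose backbone runs N2, C7, C5, C6. N2 is joined to C7 by a double bond and carries an amino group. C7 carries a methyl group and is joined to C5 by a single bond. C5 carries a second amino group and a double bond to C6. C6 is the middle atom of two adjacent double bonds: one to C5, the other to a nitrogen bearing one hydrogen.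

Which bonds change? N2 and C6 stand at the two ends of the backbone, and N2-C6 forms. C5-C6 drops to a single bond, C7-C5 rises to a double bond, and C7-N2 drops to a single bond.

What is new in the product? It is a four-membered ring, closed by the N2-C6 bond. N2 is now a ring nitrogen with three single bonds, to C6, C7 and its amino group. C6 is a ring carbon whose double bond runs out of the ring to the imino nitrogen. C7 and C5 share the double bond of the ring.

B3LYP-D3(BJ)/def2-SVP, gas phase, for energies, geometries and harmonic frequencies alike; in this class one molecule passes through the saddle point, and both barriers count from the minimum at the reactant end of the path. Vibrations keep half a quantum each even at absolute zero: the zero-point energy; its change on the way to the saddle point goes into the barrier. With zero-point energy the barrier of this step reads 20.6 kcal/mol, in electronic energy 21.3 kcal/mol: they differ by the correction, -0.7 kcal/mol. In the 212 steps counted for this class the median correction is -1.3 kcal/mol, four in five from -2.0 kcal/mol to -0.8 kcal/mol; this step's correction lies over that range. For a further step of the class: its electronic barrier less 1.3 kcal/mol, margin 0.7 kcal/mol: enough in at least four of five counted steps. Here: 21.3 kcal/mol less 1.3 kcal/mol leaves 20.0 kcal/mol, against 20.6 kcal/mol computed: 0.6 kcal/mol apart, inside the margin; the margin is the longer of that range's two sides from the median, so a step beyond the end nearer the median can still lie inside it.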